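In `CC(C)C[C:7]#[N+:4][CH-:1]/[C:3](C)=[N:8]/C>>CC(C)C[c:7]1[n:8](C)[c:3](C)[cH:1][n:4]1`, which bonds have to be made and broken, and how does the barrier of this step stand among those of its class?

The step drawn here, read from left to right, is a ring closure of a C-imidoyl nitrile ylide to an imidazole.

The bond to be made is C7-N8, and the other changes are changes of bond order: no bond has to be broken outright. The reactant is an open chain of five heavy atoms, running C7, N4, C1, C3, N8. C7 carries an isobutyl group and is joined by a triple bond to N4, which bears the formal positive charge. N4 is joined by a single bond to C1, a carbon with one hydrogen and the formal negative charge. C1 is joined by a single bond to C3, which carries a methyl group and is joined by a double bond to N8. N8 carries a methyl group of its own. The two charged atoms are neighbours in the middle of the chain, and C7 and N8, the atoms that have to bond, are its two ends. No hydrogen changes its place in this step.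

As drawn, C7-N8 closes the ring, C7-N4 drops from a triple to a double bond, C3-N8 drops to a single bond, and C1-C3 rises to a double bond. The product is a neutral five-membered ring, an imidazole, in which C7 bears the isobutyl group, N8 and C3 a methyl group each, C1 its hydrogen, and N4 two ring bonds alone.

The geometries come from B3LYP-D3(BJ)/def2-SVP; the barriers, electronic energies in the gas phase, count from the reactant at its lowest located minimum.

This step's barrier is 2.5 kcal/mol at B3LYP-D3(BJ)/def2-SVP and 1.2 kcal/mol at ωB97M-V/def2-TZVP: it moves by -1.3 kcal/mol.

Among the 42 steps of its class computed alike the median move is -0.5 kcal/mol; between -0.9 kcal/mol and +1.0 kcal/mol lie eight of ten: this step lies under the lower end of that span.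

The class's median move, -0.5 kcal/mol, is small: what counts on a next step of this class computed alike is the allowance: the barrier at B3LYP-D3(BJ)/def2-SVP with the median added came within 1.5 kcal/mol of the barrier at ωB97M-V/def2-TZVP in eight of ten or more of these steps.

For this step too the sum came within the allowance: 2.0 kcal/mol, 0.8 kcal/mol from its barrier at ωB97M-V/def2-TZVP; that allowance is the span's longer side: a step can lie beyond the nearer end of the span and within the allowance; with nothing added the two barriers lie 1.3 kcal/mol apart; this step is itself among the 42 steps counted.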